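Which of the many numbers for this step is "the barrier"?

Start with the drawing: `CO/[CH:7]=[CH:4]/[CH:8]=[CH:6]/CCC/[CH:2]=[CH:9]/C>>CO[C@H:7]1[C@H:9](C)[C@H:2]2CCC[C@H:6]2[CH:8]=[CH:4]1`. C7 carries the methoxy group and is double-bonded to C4. C4 is joined by a single bond to C8, and C8 is double-bonded to C6. From C6, a chain of three methylene groups runs to C2. C2 is double-bonded to C9, and C9 carries a methyl group. As drawn, from left to right, this step is an intramolecular Diels-Alder reaction. Two bonds form in this step, C6-C2 and C7-C9. C8-C4 rises to a double bond, while C4-C7, C6-C8 and C2-C9 each drop to a single bond. The product as drawn has a six-membered ring fused to a five-membered ring. At the saddle point, the ring fusion is cis.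

Now the questions. How high does that saddle point stand above the reactant? What becomes of the figure as we pass from one kind of energy to the next? And where does the step end?

The level is ωB97M-V/def2-TZVP//B3LYP-D3(BJ)/def2-SVP in the gas phase, the energies are given in electronic energy and a barrier is counted from the reactant at its lowest located minimum, unless something else is named. On that basis, the step has a barrier that comes to 30.5 kcal/mol above the reactant at its lowest located minimum, in electronic energy at ωB97M-V/def2-TZVP//B3LYP-D3(BJ)/def2-SVP in the gas phase.

Zero-point energy is the vibrational energy that a molecule keeps even in its lowest vibrational state. With that term included, the step shows a barrier that comes to 31.4 kcal/mol above the reactant at its lowest located minimum, in electronic energy with zero-point energy at ωB97M-V/def2-TZVP//B3LYP-D3(BJ)/def2-SVP in the gas phase.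

Enthalpy is the next kind, and here we meet a barrier that comes to 29.9 kcal/mol above the reactant at its lowest located minimum, in enthalpy at ωB97M-V/def2-TZVP//B3LYP-D3(BJ)/def2-SVP in the gas phase. Free energy comes next, with a barrier that comes to 35.2 kcal/mol above the reactant at its lowest located minimum, in free energy (harmonic, 1 atm) at ωB97M-V/def2-TZVP//B3LYP-D3(BJ)/def2-SVP in the gas phase. The treatment of the low modes is a further choice, and it brings a barrier that comes to 33.8 kcal/mol above the reactant at its lowest located minimum, in free energy (low modes after Grimme, 1 atm) at ωB97M-V/def2-TZVP//B3LYP-D3(BJ)/def2-SVP in the gas phase.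

The standard state is the remaining choice. With harmonic modes, the step has a barrier that comes to 35.2 kcal/mol above the reactant at its lowest located minimum, in free energy (harmonic, 1 M) at ωB97M-V/def2-TZVP//B3LYP-D3(BJ)/def2-SVP in the gas phase. With the low modes after Grimme, it has a barrier that comes to 33.8 kcal/mol above the reactant at its lowest located minimum, in free energy (low modes after Grimme, 1 M) at ωB97M-V/def2-TZVP//B3LYP-D3(BJ)/def2-SVP in the gas phase.

That leaves the end of the step. The step has a reaction energy of -34.9 kcal/mol between the minima at the two ends of the path, in electronic energy at ωB97M-V/def2-TZVP//B3LYP-D3(BJ)/def2-SVP in the gas phase. The calculation also finds a reaction energy of -29.4 kcal/mol between the minima at the two ends of the path, in electronic energy at B3LYP-D3(BJ)/def2-SVP in the gas phase.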